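In `C1C[N+:6]([O-:3])=[CH:1]C1.C[N:8]=[CH2:7]>>C[N:8]1[O:3][N:6]2CCC[C@H:1]2[CH2:7]1` the bonds that have to be made are C1-C7 and O3-N8, and no bond has to be broken outright. As drawn, from left to right, this step is a 1,3-dipolar cycloaddition of a nitrone to an imine. This way round is computed here as a rival to the other one; whether partners of these two kinds take it in an experiment is not said here.

Reading the drawing atom by atom shows what each partner brings. The nitrone `C1C[N+:6]([O-:3])=[CH:1]C1` is a five-membered ring of one nitrogen and four carbons. Its ring nitrogen, N6, carries a formal positive charge and bears the oxygen O3, which carries a formal negative charge; N6 is also joined by a double bond to the ring carbon C1. The imine `C[N:8]=[CH2:7]` is an open chain: its methylene end, C7, stands in a double bond to N8, and N8 bears a methyl group. The drawing joins C1 to C7 and O3 to N8, so a new ring closes through N8, O3, N6, C1 and C7. C1-N6 drops to a single bond, and C7-N8 drops to a single bond. The product `C[N:8]1[O:3][N:6]2CCC[C@H:1]2[CH2:7]1` holds two five-membered rings that share one bond. What the drawing leaves open is the place and the height of the transition state.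

Unless something else is named, an energy here is an electronic energy at B3LYP-D3(BJ)/def2-SVP in the gas phase, and a barrier is counted from the complex of the two partners. Bond orders are Wiberg bond orders in the IAO basis.

Watch the pair C1 and C7 and the pair O3 and N8: 24% into the stretch of the path in which the bonds change, the electronic energy at B3LYP-D3(BJ)/def2-SVP in the gas phase stands at 15.0 kcal/mol above the complex of the two partners; C1-C7 is 2.33 Å long (bond order 0.15), O3-N8 is 2.39 Å long (0.10). Where does the transition state lie? The transition state comes at 53% of the stretch of the path in which the bonds change. How high does it stand? The calculation gives the step a 24.4 kcal/mol barrier in electronic energy above the complex of the two partners at B3LYP-D3(BJ)/def2-SVP in the gas phase. Beside it stands a 27.8 kcal/mol barrier in electronic energy above the complex of the two partners at ωB97M-V/def2-TZVP//B3LYP-D3(BJ)/def2-SVP in the gas phase. How far have the bond changes come at the transition state? Judged by how far the bond changes have come at the transition state, 48% on average (under 40% early, over 60% late), the transition state is central; the per cent of the stretch says where it lies on the way, which is another measure. The path has a single stage. Its transition state has the exo shape.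

Now the other side of the saddle point, with C1, C7, O3 and N8 in view: 75% into the stretch of the path in which the bonds change, the electronic energy at B3LYP-D3(BJ)/def2-SVP in the gas phase stands at 20.3 kcal/mol above the complex of the two partners; C1-C7 is 1.64 Å long (bond order 0.85), O3-N8 is 1.93 Å long (0.57). The point at 75% of that stretch is not the path's end: its energy stands 9.8 kcal/mol above the minimum at the product end of the path. Over the whole path the calculation finds a 10.5 kcal/mol reaction energy in electronic energy between the minima at the two ends of the path at B3LYP-D3(BJ)/def2-SVP in the gas phase.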